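Exam question: describe what happens along the path of the step `CC(=O)[C:5]#[N+:9][O-:1].FC(F)[C:4](C1CC1)=[O:8]>>CC(=O)[C:5]1=[N:9][O:1][C@:4](C(F)F)(C2CC2)[O:8]1`, and state how high its barrier is.

The ring in which the bonds change has five atoms: C5, N9, O1, C4 and O8. Three of them belong to the nitrile oxide `CC(=O)[C:5]#[N+:9][O-:1]`: C5 bears the acetyl group, N9 is the atom with the positive formal charge, and O1 is the atom with the negative one. The other two belong to the ketone `FC(F)[C:4](C1CC1)=[O:8]`: C4 bears a difluoromethyl group and a cyclopropyl group, and O8 is doubly bonded to C4. Two bonds form: C5-O8 links C5 of the nitrile oxide to O8 of the ketone, and O1-C4 links O1 to C4. As drawn, C5-N9 goes from a triple bond to a double bond, and O8-C4 drops to a single bond. In the drawn product, `CC(=O)[C:5]1=[N:9][O:1][C@:4](C(F)F)(C2CC2)[O:8]1`, C4 bears both ring oxygens, O1 and O8, and C5 is bonded to N9 and O8. The acetyl, difluoromethyl and cyclopropyl groups take no part in the drawn bond changes; each stays on its own ring atom.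

The step drawn here, read from left to right, is a 1,3-dipolar cycloaddition of a nitrile oxide to a carbonyl group.

By bond order is meant the Wiberg bond order in the IAO basis. Energies are given in electronic energy at B3LYP-D3(BJ)/def2-SVP in the gas phase and a barrier is counted from the complex of the two partners, unless something else is named.

Along the path, the pairs of atoms to watch are C5 with O8 and O1 with C4. Once 23% of the stretch of the path in which the bonds change lies behind, the electronic energy at B3LYP-D3(BJ)/def2-SVP in the gas phase has come to 13.4 kcal/mol above the complex of the two partners; C5-O8 measures 2.15 Å (bond order 0.13), O1-C4 measures 2.31 Å (0.14).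

Where does the transition state lie? The transition state comes at 42% of the stretch of the path in which the bonds change. How far apart do the two pairs of atoms stand at that place? Once 42% of the stretch of the path in which the bonds change lies behind, the electronic energy at B3LYP-D3(BJ)/def2-SVP in the gas phase has come to 16.4 kcal/mol above the complex of the two partners; C5-O8 measures 1.94 Å (bond order 0.33), O1-C4 measures 2.14 Å (0.28). How far have the two forming bonds come there? At the transition state the two forming bonds stand, on average, at 31% of their change in bond order; under 40% counts as early and over 60% as late, so it is early; the per cent of the stretch measures something else, the place on the way. How high is the barrier? The calculation gives a 16.4 kcal/mol barrier above the complex of the two partners, in electronic energy at B3LYP-D3(BJ)/def2-SVP in the gas phase. Beside it stands a 17.8 kcal/mol barrier above the complex of the two partners, in electronic energy at ωB97M-V/def2-TZVP//B3LYP-D3(BJ)/def2-SVP in the gas phase. The path has a single stage.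

Now the product side of the path. The atoms to look at are again C5 with O8 and O1 with C4, the two pairs that close the ring. Once 96% of the stretch of the path in which the bonds change lies behind, the electronic energy at B3LYP-D3(BJ)/def2-SVP in the gas phase has come to 13.2 kcal/mol below the complex of the two partners; C5-O8 measures 1.41 Å (bond order 0.97), O1-C4 measures 1.58 Å (0.81).

From the point at 96% of that stretch the energy has 7.4 kcal/mol yet to fall to the minimum at the product end of the path. The calculation puts the whole step at a reaction energy that comes to -20.6 kcal/mol between the minima at the two ends of the path, in electronic energy at B3LYP-D3(BJ)/def2-SVP in the gas phase. With the geometries unchanged, a better level, ωB97M-V/def2-TZVP, gives this step a reaction energy of -29.2 kcal/mol.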